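I start from the drawing. The reactant is `O([O-:3])[N+:2](=[CH2:4])[CH3:9]`. N2 carries a positive formal charge. It holds three groups: the methylene carbon C4 by a double bond, the methyl carbon C9 by a single bond, and an oxygen. That oxygen is bonded on to O3, and O3 carries the negative formal charge. So the plus and the minus sit two bonds apart, with one oxygen between them.

Now the product, `O([O:3][CH3:9])[N:2]=[CH2:4]`. The methyl group has moved. C9 sits on O3, and N2 keeps only C4 and the oxygen. Both formal charges are gone. I write down what must happen. C9-O3 forms. C9-N2 breaks. The methyl group shifts from nitrogen to the terminal oxygen within one molecule.

Which atoms take part at the saddle point? N2, the bridging oxygen, O3 and C9. I count them: at the transition state the reacting atoms form a ring of four atoms.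

I fix the geometries next. The saddle point and the minima on both sides were optimised at B3LYP-D3(BJ)/def2-SVP. Every other level is a single point on those structures.

What is open? How high is the climb for this methyl shift? How much is the reaction energy? How does each number read at each of the three levels?

I need a convention for the energies, and here the level is B3LYP-D3(BJ)/def2-SVP in the gas phase and the energies are given in electronic energy, unless something else is named; a barrier is counted from the minimum at the reactant end of the path.

The barriers come up now. In the calculation, with the saddle point and the minima on both sides kept as optimised at B3LYP-D3(BJ)/def2-SVP, the barrier in electronic energy above the minimum at the reactant end of the path in the gas phase comes to 37.9 kcal/mol at B3LYP-D3(BJ)/def2-SVP, 37.7 kcal/mol at B3LYP/def2-SVP and 36.6 kcal/mol at ωB97M-V/def2-TZVP.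

The reaction energies get their own turn. The geometry's own level yields a reaction energy of -32.5 kcal/mol in electronic energy between the minima at the two ends of the path at B3LYP-D3(BJ)/def2-SVP in the gas phase. The next single point has a reaction energy of -33.5 kcal/mol in electronic energy between the minima at the two ends of the path at B3LYP/def2-SVP//B3LYP-D3(BJ)/def2-SVP in the gas phase. The remaining one returns a reaction energy of -36.6 kcal/mol in electronic energy between the minima at the two ends of the path at ωB97M-V/def2-TZVP//B3LYP-D3(BJ)/def2-SVP in the gas phase.

Now the shifts of the barrier, in the same order of levels. Set against B3LYP-D3(BJ)/def2-SVP, B3LYP/def2-SVP//B3LYP-D3(BJ)/def2-SVP moves the barrier, counted from the minimum at the reactant end of the path, by 0.1 kcal/mol, which counts as about the same, both in electronic energy in the gas phase. Set against B3LYP-D3(BJ)/def2-SVP, ωB97M-V/def2-TZVP//B3LYP-D3(BJ)/def2-SVP lowers the barrier, counted from the minimum at the reactant end of the path, by 1.3 kcal/mol, both in electronic energy in the gas phase.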